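What do the drawn structures say before any number is asked for? The amino member is `C=[C:4](O)[C:8](=O)/[C:5](N)=[CH:7]\O`, the methyl member `C=[C:4](O)[C:8](=O)/[C:5](C)=[CH:7]\O`. In both, C4 bears a hydroxyl group and a terminal methylene group and is bonded to the carbonyl carbon C8. C8 is bonded to C5, and C5 is doubly bonded to C7, which bears a hydroxyl group and a hydrogen. The one group that varies sits on C5.

Which bonds must change? The amino reaction is `C=[C:4](O)[C:8](=O)/[C:5](N)=[CH:7]\O>>C=[C:4](O)[C@H:7](O)[C:5](N)=[C:8]=O`. C4-C7 forms and C8-C4 breaks. C5 is bonded to both C8 and C7, next to the atoms that exchange their bond to C4, and the four reacting atoms make a ring of four at the saddle point. The product carries a ketene group at C8.

What would one expect from this alone? The forecaster reasoned that the amino group matters above all in the reactant. It reasoned that the nitrogen lone pair is shared with the carbonyl group (a mistake, as an amino group on C5 shares its lone pair with the C5-C7 double bond instead) and so stabilises that reactant strongly, while the methyl group was thought to offer only weak stabilisation. At the transition state the forecaster pictured an allyl-like unit of three carbons with C5 as its central position, where a lone pair should couple poorly to the charge at the two ends. The amino member would then give up much of its stabilisation, and the methyl member was expected to have the lower barrier by a few units.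

What has to be fixed before an energy can be quoted? For everything below, the level is B3LYP-D3/TZVP in the gas phase and the energies are given in electronic energy, unless something else is named; a barrier is counted from the reactant as the data set optimised it on its own. The energies are the RGD1 data set's own, at B3LYP-D3/TZVP; the set assigned each saddle point to its reaction with a trained classifier and reports no path followed from any of them at a DFT level; bond orders and charges are ours, at B3LYP-D3(BJ)/def2-SVP on the data set's geometries.

How do the two barriers stand? The calculation gives that the barrier in electronic energy at B3LYP-D3/TZVP in the gas phase (above the reactant as the data set optimised it on its own) of the amino member lies 6.4 kcal/mol below that of the methyl member. On which member lies below: the blind forecast that the methyl member would have the lower barrier does not hold: the barrier in electronic energy at B3LYP-D3/TZVP in the gas phase (above the reactant as the data set optimised it on its own) for the amino member, 60.2 kcal/mol, is lower than that for the methyl member, 66.6 kcal/mol. On the size of the gap: the blind forecast of 4.0 kcal/mol for the gap by which the methyl member would lie below the other, both barriers taken in electronic energy at B3LYP-D3/TZVP in the gas phase (above the reactant as the data set optimised it on its own), came out 10.4 kcal/mol too large.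

What does each saddle point look like? One convention is needed here: the bond orders are of Wiberg's kind, in the IAO basis and the charges are IAO charges, at B3LYP-D3(BJ)/def2-SVP on the data set's geometries. On how far the two bonds have come, the calculation gives that the mean share of their change in bond order that the two forming and breaking bonds have made at the transition state of the methyl member, 46%, and that at the transition state of the amino member, 47%, are about the same, and the transition state is central in both members. Within the amino member, at the transition state of the amino member, C4-C7 is further along than C8-C4. How evenly do the bonds change? According to the calculation, the synchronicity at the transition state of the methyl member, 0.86, is larger than that at the transition state of the amino member, 0.77.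

Where does charge sit on the reacting atoms? The migrating carbon comes out as C4 with a charge of 0.15 e at the transition state of the amino member and as C4 with a charge of 0.13 e at the transition state of the methyl member. For the carbon that gives up C4, the calculation gives that the charge on C8 at the transition state of the methyl member, 0.32 e, is more positive than that at the transition state of the amino member, 0.26 e. For the carbon that receives it, the charge on C7 at the transition state of the methyl member, 0.15 e, is more positive than that at the transition state of the amino member, 0.10 e.

What of the product side? By the calculation, the reaction energy in electronic energy at B3LYP-D3/TZVP in the gas phase (between the molecules of the two sides, each as the data set optimised it on its own) for the amino member, 17.5 kcal/mol, is higher than that for the methyl member, 15.7 kcal/mol.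

Which charge goes with the barrier in this pair?

In this pair the lower barrier in electronic energy at B3LYP-D3/TZVP in the gas phase goes with the less positive charge on C7 at the transition state.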